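The forecaster thought first of what closing a bond across a five-membered ring would cost. The reactant `N[c:6]1[nH:3][n:1][n:7][c:5]1O` is a ring of five atoms, two carbons and three nitrogens, with an amino group on C6 and a hydroxyl group on C5. In the product `N[C:6]12[NH:3][N:1]1[N:7]=[C:5]2O` the one new bond, C6-N1, joins two atoms that stood across N3 from each other. As drawn, this divides the old ring into a ring of three atoms (C6, N1, N3) and a ring of four atoms (C6, N1, N7, C5), and C6 ends with four single bonds.

The forecaster reasoned that the delocalised stabilisation of the flat ring would be given up entirely. It reasoned further that two small rings would have to be built at once, so that the product should lie high above the reactant. From that energy difference the forecaster inferred that the saddle point should look like the product, and that C6-N1 should already be substantially shortened there. The substituents were expected to give no help. In the forecaster's view the amino group and the hydroxyl group would both stabilise the flat reactant. The forecaster argued that neither group would push electrons toward the closing bond. It reasoned also that the lone pair on N1 would have to turn toward C6 before it could bond. On all this the forecaster concluded that the barrier should be very high, and it committed to a value, to a length for C6-N1 at the saddle point and to a position of that point along the path.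

The geometry comes before the energies. In the optimised structures the reacting atoms C6 and N1 close a ring of three atoms with the bridging nitrogen at the saddle point, which shows C6-N1 measuring 1.94 Å at the transition state; the vibrational analysis there returns a single imaginary frequency of 708i cm-1. On that distance, the blind forecast of 1.90 Å for C6-N1 at the transition state came out 0.04 Å too short, which counts as a hit. For reference, the finished bond appears as C6-N1 measuring 1.47 Å at the product end of the path.

A length alone leaves open how much bonding has developed, and this calls for a convention: the charges are IAO charges and the bond orders are of Wiberg's kind, in the IAO basis, at B3LYP-D3(BJ)/def2-SVP. With it, the calculation assigns a bond order of 0.38 for C6-N1 at the transition state. Around the new contact the skeleton shows a bond order of 0.77 for N3-N1, a bond order of 1.08 for N1-N7 and a bond order of 1.75 for C5-N7. The carbon-carbon link of the old ring has a bond order of 0.91 for C5-C6. The charges on the two atoms of the closing bond can be followed as well. For the carbon the analysis yields a charge of 0.08 e on C6 at the reactant end of the path and a charge of 0.31 e on C6 at the transition state. For the nitrogen it yields a charge of -0.12 e on N1 at the reactant end of the path and a charge of -0.34 e on N1 at the transition state. As to the course of these changes, along the path the bonds change in one stage. Expressed as progress, C6-N1 has made 30% of its change in bond order at the transition state. Where the saddle point stands on the path is thereby addressed: the blind forecast that the transition state would be late does not hold: the saddle point is early.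

The energies remain. Their convention is stated once: the level is ωB97M-V/def2-TZVP//B3LYP-D3(BJ)/def2-SVP in the gas phase and the energies are given in electronic energy, unless something else is named; a barrier is counted from the minimum at the reactant end of the path. The two ends of the path are separated by a reaction energy in electronic energy between the minima at the two ends of the path at ωB97M-V/def2-TZVP//B3LYP-D3(BJ)/def2-SVP in the gas phase that comes to 65.8 kcal/mol. The climb to the saddle point is found as a barrier in electronic energy above the minimum at the reactant end of the path at ωB97M-V/def2-TZVP//B3LYP-D3(BJ)/def2-SVP in the gas phase that comes to 89.2 kcal/mol. The blind forecast of 65.0 kcal/mol for the barrier in electronic energy above the minimum at the reactant end of the path at ωB97M-V/def2-TZVP//B3LYP-D3(BJ)/def2-SVP in the gas phase came out 24.2 kcal/mol too low.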